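The forecaster had no energy and no length from the calculation to go on. It could see the drawn step and the bonds that change: `C1C[N+:4]([O-:8])=[CH:1]C1.c1coc([C:2]#[CH:3])n1>>c1coc([C:2]2=[CH:3][C@H:1]3CCC[N:4]3[O:8]2)n1`. What can be read from that drawing alone?

The step drawn here, read from left to right, is a 1,3-dipolar cycloaddition of a nitrone to an alkyne.

Partner A is `[O-:8][N+:4]1=[CH:1]CCC1`, which bears C1, N4 and O8, and partner B is `[CH:3]#[C:2]c1ncco1`, which bears C2 and C3. In partner A, C1 and N4 belong to a five-membered ring, and N4 carries O8. In partner B, C2 bears the oxazole ring and C3 is the terminal alkyne carbon. Two bonds form, C1-C3 and O8-C2. In the product they close a new five-membered ring of C1, C3, C2, O8 and N4, which shares the C1-N4 edge with the old ring.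

How hard should this be? The forecaster reasoned that alkynes are poorer partners for nitrones than alkenes. It also reasoned that rehybridising two carbons would cost distortion energy. The forecaster inferred its figure for the barrier from these two points.

And what should the saddle point look like? The forecaster reasoned that the oxazole ring would polarize the triple bond and leave C3 the more electron-poor and open end. It mistook C1 for the nucleophilic end, which in a nitrone is the oxygen, and expected C1 to pair with C3 and O8 to pair with C2. It argued that oxygen-carbon bonds to alkynes form at longer distances. The forecaster concluded that C1-C3 should be shorter than O8-C2 at the transition state. The forecaster pictured a central transition state with both new bonds partially formed.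

Each of these claims needs its own number, and the energy comes first. What follows is free energy (harmonic, 1 atm) at ωB97M-V/def2-TZVP on geometries from B3LYP-D3(BJ)/def2-SVP in the gas phase wherever nothing else is named, with each barrier counted from the complex of the two partners. What does deforming the two partners cost, and what do they give back between them? The 12.3 kcal/mol of electronic energy to distort partner A, the 9.6 kcal/mol of electronic energy to distort partner B and the electronic interaction energy of -15.7 kcal/mol between them add up to the barrier of 6.2 kcal/mol in electronic energy above the separated molecules at B3LYP-D3(BJ)/def2-SVP in the gas phase. The calculation then gives a barrier of 20.3 kcal/mol in free energy (harmonic, 1 atm) above the complex of the two partners at ωB97M-V/def2-TZVP//B3LYP-D3(BJ)/def2-SVP in the gas phase. The blind forecast of 23.0 kcal/mol for the barrier in free energy (harmonic, 1 atm) above the complex of the two partners at ωB97M-V/def2-TZVP//B3LYP-D3(BJ)/def2-SVP in the gas phase came out 2.7 kcal/mol too high.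

What lies at the other end of the path? Next comes a -39.7 kcal/mol reaction energy in free energy (harmonic, 1 atm) between the minima at the two ends of the path at ωB97M-V/def2-TZVP//B3LYP-D3(BJ)/def2-SVP in the gas phase. Which frontier orbitals of the two partners stand closest in energy? The gap from the HOMO of partner A to the LUMO of partner B at B3LYP-D3(BJ)/def2-SVP, 4.5 eV, is smaller than the gap from the HOMO of partner B to the LUMO of partner A at B3LYP-D3(BJ)/def2-SVP, 6.4 eV.

Now the geometry, one new bond at a time. Is the structure in question a genuine saddle point? The optimised structure has a single imaginary frequency of 408i cm-1. Its carbon-carbon contact comes out with C1-C3 measuring 2.06 Å at the transition state; the forecast of 2.17 Å for C1-C3 came out 0.11 Å too long, which counts as a hit. The product holds C1-C3 measuring 1.50 Å at the product end of the path.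

The contact at the oxygen needs the same check. The saddle point has O8-C2 measuring 2.30 Å at the transition state; the forecast of 2.27 Å for O8-C2 came out 0.03 Å too short, which counts as a hit. In the product the calculation has O8-C2 measuring 1.35 Å at the product end of the path.

Distances say nothing direct about how much bond exists, and that is the last thing to establish. Bond orders are Wiberg bond orders in the IAO basis, at B3LYP-D3(BJ)/def2-SVP. The saddle point carries a bond order of 0.41 for C1-C3 at the transition state and a bond order of 0.23 for O8-C2. What of the bonds already present in the partners? The same structure has a bond order of 1.31 for C1-N4, a bond order of 2.43 for C3-C2 and a bond order of 1.29 for O8-N4.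

Those orders still have to be set against the whole change along the path. C1-C3 stands at 40% of its change in bond order, and O8-C2 stands at 22% of its change in bond order. On average the two forming bonds stand at 31% of their change in bond order. The calculation also reports a synchronicity of 0.70 at the transition state. At the transition state, O8-C2 is less advanced than C1-C3. The blind forecast that the transition state would be central does not hold: the saddle point is early.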